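`CC(=O)/[CH:7]=[N+:8](/C)[O-:9].C[C:2]([N+](=O)[O-])=[CH2:5]`

Study notes on this step, straight from the drawing. The nitrone carries an acetyl group and a hydrogen on C7 and a methyl group on N8, with O9 attached to N8. The alkene has a nitro group and a methyl group on C2, while C5 is a bare methylene end. As drawn: `CC(=O)/[CH:7]=[N+:8](/C)[O-:9].C[C:2]([N+](=O)[O-])=[CH2:5]>>CC(=O)[C@@H:7]1[N:8](C)[O:9][CH2:5][C@:2]1(C)[N+](=O)[O-]`. As drawn, from left to right, this step is a 1,3-dipolar cycloaddition of a nitrone to an alkene. On the left stand two separate molecules: the nitrone, with C7 double-bonded to N8, a formal plus on N8 and a formal minus on O9, and the alkene, with C2 double-bonded to C5. On the right stands one molecule, with a five-membered ring that holds a nitrogen and an oxygen as neighbours. New on the product side are C7-C2 and O9-C5. C7-N8 drops to a single bond, and C2-C5 drops to a single bond. The formal charges on N8 and O9 are gone. C5, the old methylene end, is now a ring carbon between O9 and C2. C2 bears four groups and no hydrogen: the nitro group, the methyl group, C5 and C7. C7 and C2 are both drawn as stereocentres with a defined configuration.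

Electronic energies in the gas phase are used throughout; one set of geometries, optimised at B3LYP-D3(BJ)/def2-SVP, serves both levels; each reaction energy is taken between the separate, relaxed molecules of the two sides. At B3LYP-D3(BJ)/def2-SVP this step's reaction energy is -24.4 kcal/mol; at B3LYP-D3(BJ)/def2-TZVP it is -16.3 kcal/mol; that is a shift of +8.1 kcal/mol. For this class (482 counted steps), shifts run from +6.2 kcal/mol to +8.4 kcal/mol in eight cases of ten, with a median of +7.3 kcal/mol; this step, one of those counted, lies inside that span. With a further step of this class in hand, its reaction energy at B3LYP-D3(BJ)/def2-SVP plus 7.3 kcal/mol stands for the one at B3LYP-D3(BJ)/def2-TZVP, with a margin of 1.1 kcal/mol, that span's farthest reach from its median; that margin is on the change of level alone. Applied to this step, the rule turns -24.4 kcal/mol into -17.1 kcal/mol (plus 7.3 kcal/mol); at B3LYP-D3(BJ)/def2-TZVP the calculation gives -16.3 kcal/mol; the two values lie 0.8 kcal/mol apart, inside the margin. B3LYP-D3(BJ)/def2-TZVP puts this step's reaction energy too high: on the same geometries ωB97M-V/def2-TZVP gives -29.9 kcal/mol.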